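Look at the structures with me: `O=C([O-])c1cc(Cl)[n+]([O-:7])c2c1CCCCCC2.C=C[CH2:3][Br:2]>>C=C[CH2:3][O:7][n+]1c(Cl)cc(C(=O)[O-])c2c1CCCCCC2.[Br-:2]`. What sits on the reacting atoms? O7 carries a formal negative charge and is bonded to a ring nitrogen with a formal positive charge. One ring carbon next to that nitrogen bears a chlorine, and a carboxylate group sits on the same ring. C3 is a methylene carbon, bonded to Br2 on one side and to a vinyl group on the other. Which bonds change? O7-C3 forms and C3-Br2 breaks. We ran OrbMol v2, a neural network potential.

Read left to right, it is a substitution of halide by an anion.

What is open, then? How high is the barrier of this step, and does it have one number or several? Let us fix what we count: all is gas phase and electronic energy, with the separated molecules as the zero, where nothing else is named. In this setting the step has a barrier of 9.9 kcal/mol above the separated molecules, in electronic energy. Only one starting conformer was followed.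

Now leave the bare electronic energy. What does free energy do to the count? The treatment after Grimme gives each vibration an entropy between that of a harmonic oscillator and that of a free rotor, the softer the vibration the closer to the rotor, while zero-point energy and enthalpy stay harmonic. With that treatment the step has a barrier of 23.9 kcal/mol above the separated molecules, in free energy (Grimme, 1 atm). Free energy (low modes after Grimme, 1 atm) in place of electronic energy raises the barrier, counted from the separated molecules, by 14.0 kcal/mol. And the standard state? Change it, and the calculation has a barrier of 22.0 kcal/mol above the separated molecules, in free energy (Grimme, 1 M). Free energy (low modes after Grimme, 1 M) in place of electronic energy raises the barrier, counted from the separated molecules, by 12.1 kcal/mol.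

One question remains: from where do you count? You have two partners, and they can be taken apart from each other or in contact. For the partners in contact, the same saddle point stands at a barrier of 20.6 kcal/mol above the complex of the two partners, in electronic energy. Counted from the complex of the two partners the barrier in electronic energy is 10.7 kcal/mol higher than counted from the separated molecules. In free energy, the calculation has a barrier of 21.4 kcal/mol above the complex of the two partners, in free energy (Grimme, 1 atm). The potential mimics ωB97M-V/def2-TZVPD.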